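Take the reaction as drawn, `[c:7]1c(ccc(c1OC[CH:6]=[CH2:3])C)N1C(=C(c2nc3ccccc3[nH]2)C(=O)C1)N>>[c:7]12[CH2:3][CH:6]COc1c(C)ccc2N1CC(=O)C(c2[nH]c3ccccc3n2)=C1N`, and ask what stands around the reacting atoms. C7 is the aryl carbon that carries the unpaired electron. It has two ring neighbours: one bears the nitrogen of the five-membered ring, and the other bears the oxygen of the allyl group. C3 is the terminal methylene carbon of that group. C6 is its inner alkene carbon, linked through a further methylene to the oxygen. Read left to right, the step is a six-membered ring closure by an aryl radical on an allyl group. In the product, C3-C7 is a new bond, C3-C6 becomes single, and the unpaired electron sits on C6.

What does the drawing leave open? It gives no distance between C3 and C7 at the transition state, and it is silent on the state of C3-C6 there. So what has to be known is those two lengths. The saddle point has C3-C7 measuring 2.35 Å at the saddle point and a C3-C6 distance of 1.34 Å in the transition state. What are these figures to be held against? For the alkene bond the comparison is a C3-C6 distance of 1.32 Å in the path's first minimum. The closed ring has C3-C7 of length 1.51 Å at the product end of the path and a C3-C6 distance of 1.48 Å at the product end.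

That leaves the cost of the closure and the place where the step finishes. For these energies, the scale is gas-phase electronic energy, from the reactant-side minimum. Both geometries and energies were taken from a neural network potential named OrbMol v2. The climb comes out as a barrier of 9.7 kcal/mol. The step as a whole has a reaction energy that comes to -37.2 kcal/mol between the two end minima. One starting conformer underlies the barrier. The potential imitates ωB97M-V/def2-TZVPD.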